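`COc1ccc([N:2]=[N+:1]=[N-:5])cc1.C/[CH:7]=[CH:9]\C=O`

Start with what sits on the reacting atoms. The azide hangs on an aryl ring through N2, and that ring carries a methoxy group at the position opposite N2. N1 is the middle nitrogen of the azide, and N5 is its free end, with no group on it. As drawn, N1 bears the plus charge and N5 the minus charge. On the other partner, C7 and C9 are the two carbons of the double bond. C7 carries a methyl group, C9 carries an aldehyde group, and each keeps one hydrogen. The whole change as drawn is `COc1ccc([N:2]=[N+:1]=[N-:5])cc1.C/[CH:7]=[CH:9]\C=O>>COc1ccc([N:2]2[N:1]=[N:5][C@H:9](C=O)[C@@H:7]2C)cc1`.

As drawn, from left to right, this step is a 1,3-dipolar cycloaddition of an azide to an alkene.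

Now count the bonds on the drawing. Two bonds form, N2-C7 and N5-C9. C7-C9 drops to a single bond, and N2-N1 drops to a single bond as well. The product as drawn has a five-membered ring made of three nitrogens and two carbons. Walk round it: N2 is bonded to N1, N1 to N5, N5 to C9, C9 to C7, and C7 back to N2. The aryl group therefore stands on the ring nitrogen bonded to the methyl-bearing carbon, and the aldehyde group stands on the ring carbon bonded to N5. The formal charges of the azide are gone from the drawn product, and the aldehyde keeps its carbon-oxygen double bond.

That is all the drawing offers, so turn to the calculated path. Unless the sentence names something else, read every energy as electronic energy at B3LYP-D3(BJ)/def2-SVP in the gas phase and every barrier as measured from the complex of the two partners. The bond orders are of Wiberg's kind, in the IAO basis. The path runs in one stage.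

The atoms to watch are N2, C7, N5 and C9. 2% of the way along the stretch of the path in which the bonds change, the electronic energy at B3LYP-D3(BJ)/def2-SVP in the gas phase lies 8.5 kcal/mol above the complex of the two partners; N2-C7 measures 2.51 Å (bond order 0.07), N5-C9 measures 2.69 Å (0.04).

Where does the transition state lie? The transition state is reached at 46% of the stretch of the path in which the bonds change.

How high is it? The calculation gives an 18.6 kcal/mol barrier above the complex of the two partners, in electronic energy at B3LYP-D3(BJ)/def2-SVP in the gas phase. Beside it stands a 22.2 kcal/mol barrier above the complex of the two partners, in electronic energy at ωB97M-V/def2-TZVP//B3LYP-D3(BJ)/def2-SVP in the gas phase.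

How far have the two forming bonds come at the transition state? The two forming bonds have made 37% of their change in bond order at the transition state, on average: by that measure (under 40% early, over 60% late) it is early; where it lies on the way, in per cent of the stretch, is another measure.

Look again at N2-C7 and N5-C9. 50% of the way along the stretch of the path in which the bonds change, the electronic energy at B3LYP-D3(BJ)/def2-SVP in the gas phase lies 18.4 kcal/mol above the complex of the two partners; N2-C7 measures 2.02 Å (bond order 0.43), N5-C9 measures 2.14 Å (0.39). At 50% of that stretch the path is not yet at its end: the energy there lies 32.8 kcal/mol above the minimum at the product end of the path. The step as drawn comes to a reaction energy of -14.4 kcal/mol between the minima at the two ends of the path, in electronic energy at B3LYP-D3(BJ)/def2-SVP in the gas phase.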